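How much does the barrier of `C=[CH2:2].[H]/N=[C:7](\C)[O:4]O>>[H]/N=[C:7](\C)[CH:2]=C.O[OH:4]` depend on the kind of calculation, and what do I allow for on a next step like it?

Start with what has to be made and broken: C7-C2 and O4-H2 form, while C2-H2 and C7-O4 break. The bonds that change in this step: a carbon-carbon bond forms, a hydrogen-oxygen bond forms, a carbon-hydrogen bond breaks and a carbon-oxygen bond breaks; the members of its class, steps that start from two molecules, drawn from a public data set and recomputed here, share this pattern. Membership goes by the changing bonds and by which of them share an atom, not by what else the molecules bear; the largest member has 10 non-hydrogen atoms.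

Now take the two molecules in turn. One partner is ethene, two carbons joined by a double bond; C2 is one of these carbons, and H2 is one of its two hydrogens, with a methylene end as its neighbour. The other partner is built around C7. This carbon bears a methyl group, a double bond to a nitrogen that carries one hydrogen, and O4. O4 is the inner oxygen of a hydroperoxy group. Neither molecule has a formal charge. At the saddle point C7, C2, H2 and O4 form a ring of four atoms. The products are two new molecules. In the imine, C7 now bears a vinyl group through C2, which is left with one hydrogen. O4 now bears the former H2 beside its hydroxyl oxygen, and that molecule is hydrogen peroxide.

Gas phase, electronic energies, barriers from the separated molecules; the geometries come from B3LYP-D3(BJ)/def2-SVP. This step's barrier is 80.3 kcal/mol at B3LYP/def2-SVP and 75.5 kcal/mol at B3LYP-D3(BJ)/def2-SVP: it moves by -4.8 kcal/mol. That move has a median of -5.5 kcal/mol in its class (72 steps computed alike) and runs from -7.0 kcal/mol to -4.1 kcal/mol in eight of ten: this step lies inside that span. Take the barrier at B3LYP/def2-SVP of a next step computed alike and add the median of its class; the barrier at B3LYP-D3(BJ)/def2-SVP should lie within 1.5 kcal/mol of that: it held in eight of ten or more of these steps. Taken as it is, this step's barrier at B3LYP/def2-SVP misses the one at B3LYP-D3(BJ)/def2-SVP by 4.8 kcal/mol; with the median added it reads 74.8 kcal/mol and misses by 0.7 kcal/mol: within the allowance. This step is one of the 72 steps counted.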